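Start with what is on the page: `Clc1cccc([C:7]#[CH:4])c1.Cl[B:2](Cl)[Cl:3]>>Clc1cccc(/[C:7](=[CH:4]/[Cl:3])[B:2](Cl)Cl)c1`. The alkyne has two ends. C7 is the inner carbon, bonded straight to a six-membered aromatic ring, and that ring carries a chlorine at the meta position. C4 is the outer carbon and carries a hydrogen. The other partner is boron trichloride: B2 holds three chlorines, and one of them is labelled Cl3.

Now compare the two sides. On the right, the boron atom B2 is bonded to C7, the ring-bearing carbon, and it keeps two of its chlorines. Cl3 is bonded to C4, which still holds its hydrogen. Both new groups on the alkyne therefore come from one molecule. The aromatic ring keeps all its atoms and its chlorine on both sides of the drawing, and it takes part in none of the drawn bond changes. All the action lies on four atoms: C7, C4, B2 and Cl3. Two bonds form, C7-B2 and C4-Cl3, and one breaks, B2-Cl3. C7-C4 is drawn triple on the left and double on the right. The step drawn here, read from left to right, is a haloboration of an alkyne, boron and the halogen adding to one side over four centres.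

The terms for the numbers come next. Unless something else is named, barriers are counted from the complex of the two partners and given in electronic energy, in the gas phase, at B3LYP-D3(BJ)/def2-SVP. The charges are IAO charges and the bond orders are of Wiberg's kind, in the IAO basis.

In the calculation, look at C7, B2, C4 and Cl3 on the path: once 25% of the stretch of the path in which the bonds change lies behind, the electronic energy at B3LYP-D3(BJ)/def2-SVP in the gas phase has come to 20.1 kcal/mol above the complex of the two partners; C7-B2 measures 2.00 Å (bond order 0.36), C4-Cl3 measures 2.66 Å (0.03), B2-Cl3 measures 1.83 Å (0.98).

How high is the pass that the alkyne and B2 have to cross? The step has a barrier that comes to 22.9 kcal/mol in electronic energy above the complex of the two partners at B3LYP-D3(BJ)/def2-SVP in the gas phase. Beside it stands a barrier that comes to 24.7 kcal/mol in electronic energy above the complex of the two partners at ωB97M-V/def2-TZVP//B3LYP-D3(BJ)/def2-SVP in the gas phase.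

Where on the path does the transition state lie? 41% of the stretch of the path in which the bonds change lies before the transition state. Early or late is judged here by the bond orders: on average the three forming and breaking bonds have come 40% of their way at the transition state (early under 40%, late over 60%), which makes it central; the place on the way, in per cent of the stretch, is a second measure.

Do C7-B2, C4-Cl3 and B2-Cl3 change together, or one after the other? Along the path C7-B2 changes before C4-Cl3, and along the path C7-B2 changes before B2-Cl3. Along the path C4-Cl3 and B2-Cl3 change together. Along the path the bonds change in one stage.

And how does C7-B2 stand at the transition state beside the other two? At the transition state, C4-Cl3 is less advanced than C7-B2, and at the transition state, C7-B2 is further along than B2-Cl3.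

How far along the stretch is each bond half changed? C7-B2 is half changed at 32% of the stretch of the path in which the bonds change, C4-Cl3 is half changed at 53% of that stretch, and B2-Cl3 is half changed at 57% of that stretch.

Now return to C7, B2, C4 and Cl3 once more: once 98% of the stretch of the path in which the bonds change lies behind, the electronic energy at B3LYP-D3(BJ)/def2-SVP in the gas phase has come to 3.0 kcal/mol below the complex of the two partners; C7-B2 measures 1.56 Å (bond order 0.93), C4-Cl3 measures 1.78 Å (1.00), B2-Cl3 measures 2.60 Å (0.14). The point at 98% of that stretch is not the path's end: its energy stands 8.4 kcal/mol above the minimum at the product end of the path. The drawn step has a -11.4 kcal/mol reaction energy in electronic energy between the minima at the two ends of the path at B3LYP-D3(BJ)/def2-SVP in the gas phase.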